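`COC/[CH:4]=[CH:1]/[CH:2]=[CH:8]/COC[CH:3]=[CH2:6]`

A methoxymethyl arm sits on C4, and an ether tether sits on C8. These two carbons are the ends of a chain of four, C4, C1, C2 and C8, with double bonds at C1-C4 and C8-C2. The tether runs from C8 through a methylene, an oxygen and a second methylene to C3, which is doubly bonded to the terminal methylene C6. C6 carries only hydrogens.

The step as drawn is `COC/[CH:4]=[CH:1]/[CH:2]=[CH:8]/COC[CH:3]=[CH2:6]>>COC[C@H:4]1[CH2:6][C@@H:3]2COC[C@H:8]2[CH:2]=[CH:1]1`. The step drawn here, read from left to right, is an intramolecular Diels-Alder reaction. Two bonds form, C8-C3 and C4-C6. C1-C4, C8-C2 and C3-C6 each drop to a single bond, and C2-C1 rises to a double bond. The drawn product holds a six-membered ring fused to a five-membered ring that contains the oxygen.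

The forecaster reasoned that the short tether should hold C3 close to C8. It concluded that C8-C3 would form before C4-C6. The forecaster judged the vinyl group to be unactivated. It concluded that no zwitterion or diradical would appear and that the path should run in one stage through a single transition state. That transition state should be central, with bond formation roughly midway between reactant and product. The forecaster expected the barrier to be raised by closing the five-membered ether ring with a trans fusion. It reasoned that contact between diene and tether would ease the barrier somewhat.

The calculation now takes the path from the reactant end onward. The setting, unless another is named: electronic energy, B3LYP-D3(BJ)/def2-SVP, the gas phase, with a barrier measured from the minimum at the reactant end of the path. By bond order is meant the Wiberg bond order in the IAO basis, by charge the IAO charge. The bonds to look at on the climb are C8-C3 and C4-C6, the two that form. 23% of the way along the stretch of the path in which the bonds change, the electronic energy at B3LYP-D3(BJ)/def2-SVP in the gas phase lies 12.1 kcal/mol above the minimum at the reactant end of the path; C8-C3 measures 2.44 Å (bond order 0.12), C4-C6 measures 2.57 Å (0.12).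

Where does the transition state lie? The transition state comes at 47% of the stretch of the path in which the bonds change. Do C8-C3 and C4-C6 change together or one after the other? C8-C3 and C4-C6 are about equally far along at the transition state. C8-C3 reaches half of its change at 56% of the stretch of the path in which the bonds change, and C4-C6 reaches half of its change at 56% of that stretch. On the sequence: the blind forecast that C8-C3 would change before C4-C6 along the path stays open: the calculation does not settle it. How far have the forming bonds come at the saddle point? The blind forecast that the transition state would be central does not hold: the two forming bonds have made 35% of their change in bond order at the transition state, on average: by that measure (under 40% early, over 60% late) it is early; where it lies on the way, in per cent of the stretch, is another measure. The blind forecast that the path would run in one stage holds: the path has a single stage.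

How high is the saddle point? The calculation gives a 21.5 kcal/mol barrier at ωB97M-V/def2-TZVP//B3LYP-D3(BJ)/def2-SVP in the gas phase, in electronic energy, above the minimum at the reactant end of the path. The climb along the path itself comes to a 16.4 kcal/mol barrier at B3LYP-D3(BJ)/def2-SVP in the gas phase, in electronic energy, above the minimum at the reactant end of the path. The blind forecast of 26.0 kcal/mol for the barrier in electronic energy above the minimum at the reactant end of the path at B3LYP-D3(BJ)/def2-SVP in the gas phase came out 9.6 kcal/mol too high.

The bonds to look at next are again C8-C3 and C4-C6. 74% of the way along the stretch of the path in which the bonds change, the electronic energy at B3LYP-D3(BJ)/def2-SVP in the gas phase lies 1.8 kcal/mol above the minimum at the reactant end of the path; C8-C3 measures 1.87 Å (bond order 0.75), C4-C6 measures 2.00 Å (0.76). The path goes on beyond the point at 74% of that stretch: the energy there is still 40.3 kcal/mol above the minimum at the product end of the path. The step as a whole has a reaction energy of -38.5 kcal/mol at B3LYP-D3(BJ)/def2-SVP in the gas phase, in electronic energy, between the minima at the two ends of the path.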